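On the triazine ring of `F[c:7]1nc[cH:9][n:2][n:5]1`, a fluorine atom sits on C7, next to N5, and a hydrogen atom sits on C9, next to N2; the alkyne `[CH:6]#[C:1]Cc1cccc(C(F)(F)F)c1` carries a methylene group on C1 and a hydrogen atom on C6. The step as drawn is `F[c:7]1nc[cH:9][n:2][n:5]1.FC(F)(F)c1cccc(C[C:1]#[CH:6])c1>>FC(F)(F)c1cccc(C[c:1]2[cH:9]cn[c:7](F)[cH:6]2)c1.[N:2]#[N:5]`. The step drawn here, read from left to right, is a Diels-Alder reaction of a triazine or pyridazine with an alkyne in which dinitrogen leaves in the same kinetic step. From the saddle point the path followed at this level leads down to the aromatic ring and dinitrogen; at the bicyclic adduct's geometry, far below the saddle point, it crosses a nearly flat shelf, falling only a little, without stopping at a minimum: on this path cycloaddition and loss of dinitrogen are one step.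

The triazine is a six-membered ring of C7, N5, N2 and C9, closed by an unlabelled carbon on C9 and an unlabelled nitrogen on C7; N5 and N2 are direct neighbours. The methylene group on C1 links the alkyne to a benzene ring, which carries a trifluoromethyl group in the meta position. Two carbon-carbon bonds form between the two molecules. C7-C6 forms between the fluorine-bearing ring carbon and the hydrogen-bearing alkyne carbon, and C9-C1 forms between the hydrogen-bearing ring carbon and the alkyne carbon with the methylene group. C7-N5 breaks and N2-C9 breaks, which releases N5 and N2 from the ring as dinitrogen, where N5-N2 is a triple bond. C6-C1, the triple bond of the alkyne, is a ring bond in the product. That product is a pyridine: its ring holds the unlabelled nitrogen as its one nitrogen atom, and C6 stands between C7 and C1.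

The zero of every barrier is the separated molecules; every structure stays as optimised in the gas phase; a solvent model changes the energy alone; the level is B3LYP-D3(BJ)/def2-SVP throughout, and the kind of energy is electronic. The barrier of this step is 18.8 kcal/mol in a conductor-like polarizable continuum model of acetonitrile, 20.0 kcal/mol in the SMD (solvation model based on density) continuum model of acetonitrile, and the shift is +1.2 kcal/mol. With 208 steps of this class counted, this change of model moves the barrier by +0.9 kcal/mol in the median; +0.4 kcal/mol to +1.4 kcal/mol covers eight of ten steps; this step, itself counted, lies within that span. With a further step of the class in view, to get the barrier in the SMD model of acetonitrile, add 0.9 kcal/mol to the one in the conductor-like model of acetonitrile, plus or minus 0.5 kcal/mol (so far does the span reach from its median); what the margin covers is the shift's spread among the counted steps, not a model's error; at 0.5 kcal/mol the margin is over half of the median's 0.9 kcal/mol: the rule says which way the barrier shifts rather than how far. For the step at hand, 18.8 kcal/mol plus 0.9 kcal/mol gives 19.7 kcal/mol; the barrier computed in the SMD model of acetonitrile is 20.0 kcal/mol; the gap, 0.3 kcal/mol, lies inside the margin; with nothing added the gap would be 1.2 kcal/mol.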